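`C=[CH:1][C:6](=[O:5])[N:8](C)C`

The carbonyl carbon C6 of `C=[CH:1][C:6](=[O:5])[N:8](C)C`, the dimethylamide of acrylic acid, has three neighbours: O5, the amide nitrogen N8 with its two methyl groups, and C1, the inner carbon of a vinyl group. C1 bears one hydrogen and a double bond to an unlabelled methylene end, and it has no bond to N8 as drawn. Written out with labels, the step is `C=[CH:1][C:6](=[O:5])[N:8](C)C>>[O+:5]#[C-:6].C=[CH:1][N:8](C)C`. Sorted by what happens to the bonds, this step stands with steps that start from one molecule, from a public data set, recomputed alike, in which likewise a carbon-nitrogen bond forms, a carbon-carbon bond breaks, a carbon-nitrogen bond breaks and a carbon-oxygen double bond becomes a triple bond. In the steps of one class the same bonds change and the same ones share an atom; the members have at most 10 non-hydrogen atoms. One molecule goes in and two come out. The nitrogen N8 changes carbons: N8-C6 breaks and N8-C1 forms. C6-C1 breaks as well, which takes C6 off the vinyl group and strips it of both its carbon and its nitrogen neighbours. C6-O5 rises to a triple bond. At the saddle point, C1, C6 and N8 form a three-membered ring, and O5 lies outside that ring. The new molecules are the enamine `C=[CH:1][N:8](C)C`, in which the dimethylamino group is bonded directly to the vinyl carbon C1, and carbon monoxide, `[C-:6]#[O+:5]`, a two-atom molecule with a formal minus charge on C6 and a formal plus charge on O5. The geometries come from B3LYP-D3(BJ)/def2-SVP; the barriers, electronic energies in the gas phase, count from the minimum at the reactant end of the path. At M06-2X/def2-TZVP this step's barrier is 89.1 kcal/mol, at ωB97M-V/def2-TZVP 90.4 kcal/mol: a move by +1.3 kcal/mol. For that change the class's median is +0.1 kcal/mol over 61 steps computed alike; eight of ten lie between -0.7 kcal/mol and +1.0 kcal/mol; this step lies over the upper end of that span. A small median move, +0.1 kcal/mol: the allowance is what to mind; the barrier at ωB97M-V/def2-TZVP of a next step computed alike is estimated by its barrier at M06-2X/def2-TZVP with the class's median added, give or take 0.9 kcal/mol: of the steps counted, eight of ten or more bear that out. For this step the sum of 89.1 kcal/mol and the median is 89.2 kcal/mol; the barrier at ωB97M-V/def2-TZVP is 90.4 kcal/mol, 1.2 kcal/mol away, outside the allowance; without the median the distance is 1.3 kcal/mol. This step belongs to the 61 steps counted.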